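On seeing `C/[N:5]=[CH:3]/[O:4][c:9]1ccc(F)cn1>>C[N:5]([CH:3]=[O:4])[c:9]1ccc(F)cn1`, the forecaster thought of a ring carbon passing from oxygen to nitrogen inside one molecule.

The step drawn here, read from left to right, is a Chapman rearrangement.

The drawing shows what must change. C9 of the fluorinated pyridine ring carries O4 on the left and N5 on the right. C9-N5 forms and C9-O4 breaks. O4-C3 rises to a double bond, and C3-N5 drops to a single bond. The methyl group stays on N5 throughout.

How hard should this be? The forecaster reasoned that N5 would have to reach C9 through a cyclic arrangement. In that arrangement C9 would be partly bonded to both N5 and O4. The forecaster argued that this passage and the attack of a nitrogen on a ring carbon would make the step costly. Several features were thought to ease it. The forecaster reasoned that the ring nitrogen next to C9 should take up negative charge during the attack. It thought the fluorine across the ring would help a little more by withdrawing electrons. The forecaster judged the methyl on N5 too small to hinder the approach. It argued that the amide should be much more stable than the starting material. The forecaster concluded that the barrier should be eased by these features.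

What should the top of the climb look like? The forecaster pictured C9 roughly midway between the two heteroatoms. It expected the bond to N5 to be fairly advanced and the bond to O4 to be well stretched. The transition state should be central in character.

Now the energy. What follows is electronic energy with zero-point energy at PBE0-D3(BJ)/def2-TZVP on geometries from B3LYP-D3(BJ)/def2-SVP in the gas phase wherever nothing else is named, with each barrier counted from the minimum at the reactant end of the path. For this step the calculation gives a 37.8 kcal/mol barrier in electronic energy with zero-point energy above the minimum at the reactant end of the path at PBE0-D3(BJ)/def2-TZVP//B3LYP-D3(BJ)/def2-SVP in the gas phase. The blind forecast of 32.0 kcal/mol for the barrier in electronic energy with zero-point energy above the minimum at the reactant end of the path at PBE0-D3(BJ)/def2-TZVP//B3LYP-D3(BJ)/def2-SVP in the gas phase came out 5.8 kcal/mol too low.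

What separates the two ends of the path? The step comes with a reaction energy of -21.8 kcal/mol in electronic energy with zero-point energy between the minima at the two ends of the path at PBE0-D3(BJ)/def2-TZVP//B3LYP-D3(BJ)/def2-SVP in the gas phase.

Which lengths mark the top of the climb? Take C9-O4 to begin with. The optimised reactant has C9-O4 at 1.38 Å at the reactant end of the path. Next comes C9-O4 at 1.74 Å at the transition state. The forecast of 1.85 Å for C9-O4 came out 0.11 Å too long, which counts as a hit.

The other bond at C9 is read from the far end of the path. The optimised product has C9-N5 at 1.42 Å at the product end of the path. The other stop on this bond is C9-N5 at 1.86 Å at the transition state. The forecast of 1.95 Å for C9-N5 came out 0.09 Å too long, which counts as a hit.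

What happens to the charges on the atoms around the migrating carbon? Bond orders are Wiberg bond orders in the IAO basis and charges are IAO charges, at B3LYP-D3(BJ)/def2-SVP. The computed charges start with 0.31 e on C9 at the reactant end of the path, and next comes 0.33 e on C9 at the transition state. For the oxygen the pair is -0.32 e on O4 at the reactant end of the path and -0.39 e on O4 at the transition state. For the nitrogen the pair is -0.32 e on N5 at the reactant end of the path and -0.23 e on N5 at the transition state.

How far have the bonds come at the saddle point? The two bonds at C9 show a bond order of 0.48 for C9-N5 and a bond order of 0.52 for C9-O4. The remaining two bonds of the chain show a bond order of 1.31 for O4-C3 and a bond order of 1.60 for C3-N5. C9-N5 stands at 45% of its change in bond order, and C9-O4 stands at 45% of its change in bond order. C9-O4 and C9-N5 are about equally far along at the transition state. The path runs in one stage.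

As to the character of the saddle point, the blind forecast that the transition state would be central holds: the saddle point is central.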